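What can be read off the drawings alone? The dipole `[CH:9]#[N+:5][NH-:4]` has a bare carbon end, C9, and a formally anionic nitrogen end, N4, with the formally cationic N5 between them. The alkene `C/[CH:7]=[CH:6]\CO` carries a hydroxymethyl group on C6 and a methyl group on C7, both on the same side of the double bond. In the product `C[C@@H:7]1[NH:4][N:5]=[CH:9][C@@H:6]1CO` these five atoms make up one ring. C9-C6 forms and N4-C7 forms, while C6-C7 drops to a single bond and C9-N5 drops to a double bond.

What would one expect before any number is known? The forecaster reasoned that the two alkyl-type groups leave the alkene neutral to slightly rich in electrons. It reasoned that such an alkene would interact chiefly with the filled orbital of the dipole (a mistake, since richness in electrons favours interaction with the dipole's empty orbital), and that the largest lobe of the filled orbital should sit on the carbon end. The carbon end was therefore expected to be the more advanced of the two, with the nitrogen end expected at a greater distance. The forecaster thought that an unsubstituted dipole of this kind should be reactive, so that the climb should be low.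

How long are the two new bonds at the saddle point? The optimised structure has 2.26 Å for C9-C6 and 2.44 Å for N4-C7 at the transition state. For the carbon end, the forecast of 2.20 Å for C9-C6 was 0.06 Å too short, which counts as a hit. The forecast of 2.45 Å for N4-C7 was 0.01 Å too long, which counts as a hit.

How far has each bond come? Here a definition is needed: by bond order is meant the Wiberg bond order in the IAO basis, by charge the IAO charge, at B3LYP-D3(BJ)/def2-SVP. On that scale C9-C6 has covered 29% of the way to its product bond order at the transition state, and N4-C7 has covered 21% of the way to its product bond order. On the question of precedence, the blind forecast that C9-C6 would be further along than N4-C7 at the transition state has the numbers leaning in its favour: they put C9-C6 ahead, though not by enough on every measure for a firm call. As to where the structure lies between the two ends, the saddle point is early.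

How high is the climb? A convention comes in here: energies are given in electronic energy at ωB97M-V/def2-TZVP//B3LYP-D3(BJ)/def2-SVP in the gas phase, unless something else is named, and a barrier is counted from the separated molecules. The calculation finds a barrier of 7.4 kcal/mol in electronic energy above the separated molecules at ωB97M-V/def2-TZVP//B3LYP-D3(BJ)/def2-SVP in the gas phase. Where does the step end? The ring closure comes with a -70.8 kcal/mol reaction energy in electronic energy between the separate, relaxed molecules of the two sides at ωB97M-V/def2-TZVP//B3LYP-D3(BJ)/def2-SVP in the gas phase. Regarding the height, the blind forecast of 10.0 kcal/mol for the barrier in electronic energy above the separated molecules at ωB97M-V/def2-TZVP//B3LYP-D3(BJ)/def2-SVP in the gas phase was 2.6 kcal/mol too high.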